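`C[CH:5]=[C:1]=O.C1COC([CH:4]=[O:9])O1`

C5 of the ketene `C[CH:5]=[C:1]=O` carries a methyl group and one hydrogen and is doubly bonded to C1, which in turn is doubly bonded to the ketene oxygen. In the aldehyde `[O:9]=[CH:4]C1OCCO1`, C4 is doubly bonded to O9 and carries one hydrogen and a five-membered dioxolane ring, attached through the ring carbon that lies between the two ring oxygens. Two bonds form in this step, C5-C4 and C1-O9. C5-C1 drops to a single bond, and C4-O9 drops to a single bond. The product `C[C@@H:5]1[C:1](=O)[O:9][C@@H:4]1C1OCCO1` contains a four-membered ring of C5, C1, O9 and C4, with the methyl group on C5, the remaining oxygen as a carbonyl group on C1 and the dioxolane ring on C4. The saddle point of this step and the minima on both sides were optimised at B3LYP-D3(BJ)/def2-SVP, and every other level named below is a single point on those geometries. How high is the barrier, what is the reaction energy, and how far do these numbers differ from one level to the next?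

Barriers are counted from the separated molecules; unless something else is named they are given in electronic energy, in the gas phase, at B3LYP-D3(BJ)/def2-SVP. The step has a 17.9 kcal/mol barrier in electronic energy above the separated molecules at B3LYP-D3(BJ)/def2-SVP in the gas phase. Alongside stands a reaction energy in electronic energy between the separate, relaxed molecules of the two sides at B3LYP-D3(BJ)/def2-SVP in the gas phase that comes to -39.3 kcal/mol.

What happens when only the basis set is replaced? The functional stays in the next two levels. The first of them yields a 16.6 kcal/mol barrier in electronic energy above the separated molecules at B3LYP-D3(BJ)/6-31G(d)//B3LYP-D3(BJ)/def2-SVP in the gas phase. Beside it comes a reaction energy in electronic energy between the separate, relaxed molecules of the two sides at B3LYP-D3(BJ)/6-31G(d)//B3LYP-D3(BJ)/def2-SVP in the gas phase that comes to -39.4 kcal/mol. As for the shift, in electronic energy in the gas phase, the change from B3LYP-D3(BJ)/def2-SVP to B3LYP-D3(BJ)/6-31G(d)//B3LYP-D3(BJ)/def2-SVP lowers the barrier, counted from the separated molecules, by 1.3 kcal/mol. The second yields a 21.1 kcal/mol barrier in electronic energy above the separated molecules at B3LYP-D3(BJ)/def2-TZVP//B3LYP-D3(BJ)/def2-SVP in the gas phase, and with it comes a reaction energy in electronic energy between the separate, relaxed molecules of the two sides at B3LYP-D3(BJ)/def2-TZVP//B3LYP-D3(BJ)/def2-SVP in the gas phase that comes to -31.1 kcal/mol. For the shift, in electronic energy in the gas phase, the change from B3LYP-D3(BJ)/def2-SVP to B3LYP-D3(BJ)/def2-TZVP//B3LYP-D3(BJ)/def2-SVP raises the barrier, counted from the separated molecules, by 3.2 kcal/mol.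

And with another functional? The next level retains the basis set of the geometry's own level. Here the step has a 21.8 kcal/mol barrier in electronic energy above the separated molecules at ωB97X-D/def2-SVP//B3LYP-D3(BJ)/def2-SVP in the gas phase. Alongside stands a reaction energy in electronic energy between the separate, relaxed molecules of the two sides at ωB97X-D/def2-SVP//B3LYP-D3(BJ)/def2-SVP in the gas phase that comes to -44.8 kcal/mol. As for the shift, in electronic energy in the gas phase, the change from B3LYP-D3(BJ)/def2-SVP to ωB97X-D/def2-SVP//B3LYP-D3(BJ)/def2-SVP raises the barrier, counted from the separated molecules, by 3.8 kcal/mol. The level after it retains that functional and replaces the basis set. The step now has a 24.2 kcal/mol barrier in electronic energy above the separated molecules at ωB97X-D/6-311+G(d,p)//B3LYP-D3(BJ)/def2-SVP in the gas phase, next to a reaction energy in electronic energy between the separate, relaxed molecules of the two sides at ωB97X-D/6-311+G(d,p)//B3LYP-D3(BJ)/def2-SVP in the gas phase that comes to -38.0 kcal/mol. For the shift, in electronic energy in the gas phase, the change from B3LYP-D3(BJ)/def2-SVP to ωB97X-D/6-311+G(d,p)//B3LYP-D3(BJ)/def2-SVP raises the barrier, counted from the separated molecules, by 6.2 kcal/mol.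

The remaining level brings a third functional with that same basis set. It yields a 23.3 kcal/mol barrier in electronic energy above the separated molecules at M06-2X/6-311+G(d,p)//B3LYP-D3(BJ)/def2-SVP in the gas phase. Beside it comes a reaction energy in electronic energy between the separate, relaxed molecules of the two sides at M06-2X/6-311+G(d,p)//B3LYP-D3(BJ)/def2-SVP in the gas phase that comes to -38.0 kcal/mol. As for the shift, in electronic energy in the gas phase, the change from B3LYP-D3(BJ)/def2-SVP to M06-2X/6-311+G(d,p)//B3LYP-D3(BJ)/def2-SVP raises the barrier, counted from the separated molecules, by 5.3 kcal/mol.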